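`CC(C)/[CH:2]=[N+:5](/C)[CH2-:9].Cl[C:7]#[CH:6]`

The bonds you have to make are C2-C6 and C9-C7, and you can find the atoms of both in this scheme: `CC(C)/[CH:2]=[N+:5](/C)[CH2-:9].Cl[C:7]#[CH:6]>>CC(C)[C@H:2]1[N:5](C)[CH2:9][C:7](Cl)=[CH:6]1`. The step drawn here, read from left to right, is a 1,3-dipolar cycloaddition of an azomethine ylide to an alkyne.

What do you have on the left? The ylide contains C2, which holds one hydrogen and an isopropyl group and is doubly bonded to N5. N5 bears a methyl group and a positive formal charge, and its remaining neighbour is C9, a methylene carbon with a negative formal charge. The partner is chloroethyne: C7 bears the chlorine, C6 bears a hydrogen, and a triple bond joins the two carbons. And on the right? You have one molecule, built on a five-membered ring of N5, C2, C6, C7 and C9. What do you have to break, then? No pair of atoms comes apart in the drawing. C2-N5 drops to a single bond, and C6-C7 drops to a double bond, the one double bond of the ring. Neither formal charge appears in the product. Where is the stereocentre? It is C2, drawn with one defined configuration.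

Reaction energies are differences between the separate, relaxed molecules of the two sides; one set of geometries, optimised at B3LYP-D3(BJ)/def2-SVP, serves both levels; the comparison is of electronic energies in the gas phase. For this step the calculation gives a reaction energy of -94.0 kcal/mol at B3LYP-D3(BJ)/def2-SVP and of -95.4 kcal/mol at ωB97M-V/def2-TZVP; the shift is -1.4 kcal/mol. In this class, with 482 steps counted, the median shift is -3.8 kcal/mol and eight of ten fall between -5.5 kcal/mol and -1.4 kcal/mol; among those counted, this step lies at the upper end of that span. Given a further step of the class, take 3.8 kcal/mol off the value at B3LYP-D3(BJ)/def2-SVP, and the result estimates its reaction energy at ωB97M-V/def2-TZVP, with a margin of 2.4 kcal/mol (how far the span above reaches from its median); it is the shift's spread that the margin measures: how near either level comes to the true value is another matter. On this step: -94.0 kcal/mol less 3.8 kcal/mol gives -97.8 kcal/mol, against -95.4 kcal/mol at ωB97M-V/def2-TZVP, a gap of 2.4 kcal/mol, inside the margin.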